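The question is how far along its path the saddle point of this step lies, how that goes with the reaction energy, and whether the step stands with its class.

The groups on and next to the reacting atoms can be read off the reaction as drawn: `O=[S:3]1(=O)[CH2:7][CH:10]=[CH:6][CH:1]=[C:5](C2OCCO2)[CH2:9]1>>O=[S:3]=O.C1COC([C:5](/[CH:1]=[CH:6]\[CH:10]=[CH2:7])=[CH2:9])O1`.

As drawn, from left to right, this step is a cheletropic loss of sulfur dioxide from a 2,7-dihydrothiepine 1,1-dioxide to a hexa-1,3,5-triene whose middle double bond is cis along the chain.

On the left, S3 carries two oxygens and belongs to a ring of seven atoms, which runs S3, C7, C10, C6, C1, C5, C9 and back to S3. C7 and C9 are the two carbons bonded to S3, and each is a methylene group with two hydrogens. Next to C7 stands C10, a ring carbon with one hydrogen, double-bonded to C6. Next to C9 stands C5, which carries no hydrogen: it is double-bonded to C1 and bears the one group on the ring carbons other than hydrogen. That group is a five-membered cyclic acetal of two oxygens and three carbons, joined to C5 through the carbon that lies between its two oxygens. C10, C6 and C1 each carry one hydrogen. The two carbons on S3 are therefore unlike as drawn: the acetal group stands on the neighbour of C9, and the neighbour of C7 bears a hydrogen.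

Reading from left to right, C7-S3 breaks and C9-S3 breaks in the same step. S3 leaves with its two oxygens as a separate molecule of sulfur dioxide, and the ring of seven atoms is gone. The six carbons stay joined in their old sequence as an open chain, with C7 and C9 as its two methylene ends. C7-C10 rises to a double bond, C6-C1 rises to a double bond, and C5-C9 rises to a double bond. C10-C6 drops to a single bond, and C1-C5 drops to a single bond. C6-C1 is then the middle double bond of the triene. The acetal group stays on C5, drawn alike on both sides of the arrow, and C5 is now an inner carbon of the chain, bonded to the methylene end C9.

At B3LYP-D3(BJ)/def2-SVP in the gas phase: electronic energies, counted from the minimum at the reactant end of the path; a bond's progress is the share made of its change in Wiberg bond order between the path's two ends.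

20.0 kcal/mol is the barrier, +12.7 kcal/mol the reaction energy.

The saddle point in numbers: C7-S3 2.51 Å (bond order 0.21) and C9-S3 2.23 Å (bond order 0.35).

On the mean the two breaking bonds have come 65% of their way at the saddle point; the 106 steps of its class computed alike show a median of 64%, eight of ten between 59% and 67%: this step lies inside that span.

Halved at the median of their reaction energies, +12.3 kcal/mol, these steps show a median of 63% at the saddle points of the less uphill half and of 65% in the other half: 2 points apart, the less uphill half the less far along, but step by step the tie is weak (a correlation of +0.47 between reaction energy and progress; under +0.50): in this class the two halves do not part clearly; this step is of the more uphill half.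

Beside two other classes computed alike, from the most downhill on, each with its median reaction energy and the median of how far the bonds have come at its saddle points: 86 steps of the kind a gas-phase insertion of a singlet carbene into the O-H bond of a single alcohol molecule: -65.5 kcal/mol, 48%; 337 steps of the kind a retro-Diels-Alder loss of dinitrogen from a 3,6-dihydropyridazine to a diene: -31.5 kcal/mol, 39%; this step's own class, 106 steps: +12.3 kcal/mol, 64%.

Eight of ten or more of the steps of this step's class keep within 5 points of its median; allow for as much on a next step of the class. With the geometries unchanged, a better level, ωB97M-V/def2-TZVP, gives this step a barrier of 36.6 kcal/mol and a reaction energy of +24.6 kcal/mol. At ωB97M-V/def2-TZVP the median reaction energy for this step's class would be about +22 kcal/mol in place of +12.3 kcal/mol.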